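What can be trusted before any calculation? Only the drawings, so those come first. The chain `C/[N:8]=[N+:2](\C)[N-:4]C(=O)C(F)(F)F` holds three nitrogens in a row. N8 stands at one end, carries a methyl group and is drawn with a double bond to N2. N2 stands in the middle, carries the second methyl group and bears the drawn positive charge. N4 stands at the other end, bears the drawn negative charge and carries the trifluoroacetyl group. The partner is the alkyne `FC(F)[C:9]#[CH:5]`. Its carbon C5 bears only hydrogen, and its carbon C9 bears the difluoromethyl group.

What has to be settled, then, is which end of the chain meets which carbon. Two answers exist. Path 1 is `C/[N:8]=[N+:2](\C)[N-:4]C(=O)C(F)(F)F.FC(F)[C:9]#[CH:5]>>C[N:8]1[N:2](C)[N:4](C(=O)C(F)(F)F)[C:9](C(F)F)=[CH:5]1`, where N8-C5 and N4-C9 form. Path 2 is `C/[N:8]=[N+:2](\C)[N-:4]C(=O)C(F)(F)F.FC(F)[C:9]#[CH:5]>>C[N:8]1[N:2](C)[N:4](C(=O)C(F)(F)F)[CH:5]=[C:9]1C(F)F`, where N8-C9 and N4-C5 form. In each product N8-N2 drops to a single bond, and C5-C9 is drawn as a double bond in place of the triple bond. Both products hold a five-membered ring of three nitrogens and two carbons. The one drawn difference lies in the neighbour of the carbon that bears the difluoromethyl group: N4 on path 1 and N8 on path 2.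

What could be argued from these drawings alone? The forecaster reasoned that the trifluoroacetyl group would pull charge out of N4 and into the carbonyl. It reasoned that N8 would stay the richer and more nucleophilic end of the chain. The forecaster thought that the difluoromethyl group would draw on C9 and leave the unoccupied orbital of the triple bond weighted on C5. It argued that N8 meeting C5 would be the better orbital match, and that path 2 would pair the deactivated N4 with C5 as the poorer one. The forecaster expected that the trifluoroacetyl group beside the difluoromethyl group on path 1 would trim the margin, but it judged that the forming bonds would be long enough for the electronic match to decide. The forecaster expected that path 1 would have the lower barrier.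

Energies are given in electronic energy at ωB97M-V/def2-TZVP//B3LYP-D3(BJ)/def2-SVP in the gas phase, unless something else is named, and a barrier is counted from the separated molecules. Now the barriers themselves. The blind forecast that path 1 would have the lower barrier does not hold: the barrier in electronic energy above the separated molecules at ωB97M-V/def2-TZVP//B3LYP-D3(BJ)/def2-SVP in the gas phase on path 1, 8.6 kcal/mol, and that on path 2, 9.2 kcal/mol, are about the same.

How wide is the gap between them? The barrier in electronic energy above the separated molecules at ωB97M-V/def2-TZVP//B3LYP-D3(BJ)/def2-SVP in the gas phase of path 2 and that of path 1 lie 0.6 kcal/mol apart, which counts as about the same. Does a gap of that size pick out one of the two? Path 1 and path 2 lie too close to name a winner.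

The sceptic's next question concerns the transition states, where the reacting atoms form a ring of five atoms on each path. Any answer needs a measure. Bond orders are Wiberg bond orders in the IAO basis, at B3LYP-D3(BJ)/def2-SVP.

Where does path 1 stand at its saddle point? N8-C5 has made 33% of its change in bond order at the transition state of path 1, and N4-C9 has made 26% of its change in bond order. On average the two forming bonds stand at 30% of their change in bond order.

The same question goes to path 2. N8-C9 has made 29% of its change in bond order at the transition state of path 2, and N4-C5 has made 33% of its change in bond order. On average the two forming bonds stand at 31% of their change in bond order.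

Do the two saddle points stand at different places along the way? The mean share of their change in bond order that the two forming bonds have made at the transition state of path 1, 30%, and that at the transition state of path 2, 31%, are about the same. The transition state is early in both paths.

How evenly does each path build its pair of bonds? The synchronicity at the transition state of path 2, 0.94, is larger than that at the transition state of path 1, 0.88.

What about the far end of each path, the two rings themselves? The reaction energy in electronic energy between the separate, relaxed molecules of the two sides at ωB97M-V/def2-TZVP//B3LYP-D3(BJ)/def2-SVP in the gas phase on path 2, -64.2 kcal/mol, is higher than that on path 1, -65.8 kcal/mol.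

One check remains, on the method that supplied the geometries, which has barriers of its own to offer. The barrier in electronic energy above the separated molecules at B3LYP-D3(BJ)/def2-SVP in the gas phase on path 1, 2.2 kcal/mol, and that on path 2, 2.7 kcal/mol, are about the same.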